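On seeing `N#C[CH2:9][CH2:1][CH2:7][OH:3]`, the forecaster pictured six atoms closing into a ring through a new contact between two hydrogens. The chain can be read off the drawing. H9 sits on C9, the carbon that bears the cyano group. C9 is joined to C1, C1 to C7, C7 to O3, and O3 carries H3. In the step `N#C[CH2:9][CH2:1][CH2:7][OH:3]>>N#C[CH:9]=[CH2:1].[H][H].[O:3]=[CH2:7]` C9-H9 breaks, C7-C1 breaks and O3-H3 breaks, while H3-H9 forms. The fragments are `C=CC#N`, `[H][H]` and `C=O`.

The forecaster reasoned that the cyano group on C9 would let H9 leave as a hydride only reluctantly. It thought that the hydroxyl proton H3 would be the natural partner for such a hydrogen. The forecaster held that conjugation of the developing double bond with the cyano group should help the carbon end. Against this, the forecaster argued that making dihydrogen through a six-membered array should be intrinsically costly, since the two hydrogens were expected to bridge poorly. The forecaster also judged that the trade of bonds would be unfavourable. From these points it expected a high barrier. The forecaster inferred that the transition state would lie late, so that C9-H9 should be well stretched and H3-H9 should be close to a real bond.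

The calculation can now be followed through the same ring. As to the course of the reaction, the path has a single stage. The geometry of the saddle point has H3-H9 at 0.89 Å and C9-H9 at 1.68 Å and C7-C1 at 2.17 Å and O3-H3 at 1.37 Å at the transition state. For reference, the starting minimum shows a C9-H9 distance of 1.10 Å at the reactant end of the path, and dihydrogen ends with an H3-H9 distance of 0.76 Å at the product end of the path. The extent of bond change needs a definition: the bond orders are of Wiberg's kind, in the IAO basis and the charges are IAO charges, at B3LYP-D3(BJ)/def2-SVP. On that scale, on average the four forming and breaking bonds stand at 64% of their change in bond order at the transition state. The remaining two bonds of the ring appear as C1-C9 with a bond order of 1.49 and O3-C7 with a bond order of 1.55. The charges on the two hydrogens can be inspected as well. The calculation gives 0.18 e on H9 at the reactant end of the path and 0.35 e on H3. At the saddle point it gives -0.04 e on H9 at the transition state and 0.15 e on H3.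

The energies require a convention: unless something else is named, an energy here is an electronic energy at ωB97M-V/def2-TZVP on geometries from B3LYP-D3(BJ)/def2-SVP in the gas phase, and a barrier is counted from the minimum at the reactant end of the path. The calculation gives a barrier of 96.5 kcal/mol in electronic energy above the minimum at the reactant end of the path at ωB97M-V/def2-TZVP//B3LYP-D3(BJ)/def2-SVP in the gas phase. Across the whole step it gives a reaction energy of 53.9 kcal/mol in electronic energy between the minima at the two ends of the path at ωB97M-V/def2-TZVP//B3LYP-D3(BJ)/def2-SVP in the gas phase.

The guesses can be taken one by one. On the height of the climb, the blind forecast of 68.0 kcal/mol for the barrier in electronic energy above the minimum at the reactant end of the path at ωB97M-V/def2-TZVP//B3LYP-D3(BJ)/def2-SVP in the gas phase came out 28.5 kcal/mol too low. On the place of the saddle point along the path, the blind forecast that the transition state would be late holds: the saddle point is late. On the new contact between the hydrogens, the blind forecast of 0.95 Å for H3-H9 at the transition state came out 0.06 Å too long, which counts as a hit. On the bond from carbon to hydrogen, the forecast of 1.55 Å for C9-H9 came out 0.13 Å too short, which counts as a hit.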